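In `FC(F)(F)[C:1]#[N+:4][S-:9]`, C1 bears a trifluoromethyl group and is drawn with a triple bond to N4, which carries a formal positive charge, while S9, bonded to N4, carries the formal negative charge. In `CC[C:7](C1CC1)=[O:8]`, C7 is a carbonyl carbon, double-bonded to O8, with an ethyl group and a cyclopropyl group as its two other neighbours. The product side is `CC[C@@:7]1(C2CC2)[C:1](C(F)(F)F)=[N:4][S:9][O:8]1`. Two bonds form, C1-C7 and S9-O8. C7-O8 drops to a single bond, and C1-N4 is drawn double in the product. The new ring in the product holds five atoms, and C7 now carries the ethyl group, the cyclopropyl group, C1 and O8.

The step drawn here, read from left to right, is a 1,3-dipolar cycloaddition of a nitrile sulfide to a carbonyl group. This way round is computed here as a rival to the other one; whether partners of these two kinds take it in an experiment is not said here.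

How high is the saddle point between these two ends? In which kind of energy, and above which zero, is that height quoted? Throughout this discussion, energies are given in electronic energy at ωB97M-V/def2-TZVP//B3LYP-D3(BJ)/def2-SVP in the gas phase, unless something else is named, and a barrier is counted from the separated molecules. On this footing the calculation arrives at a 16.9 kcal/mol barrier in electronic energy above the separated molecules at ωB97M-V/def2-TZVP//B3LYP-D3(BJ)/def2-SVP in the gas phase.

The kinds of energy can now be taken in turn. The first correction leaves a 17.9 kcal/mol barrier in electronic energy with zero-point energy above the separated molecules at ωB97M-V/def2-TZVP//B3LYP-D3(BJ)/def2-SVP in the gas phase. The next kind brings a 17.3 kcal/mol barrier in enthalpy above the separated molecules at ωB97M-V/def2-TZVP//B3LYP-D3(BJ)/def2-SVP in the gas phase. The free-energy treatment yields a 31.7 kcal/mol barrier in free energy (harmonic, 1 atm) above the separated molecules at ωB97M-V/def2-TZVP//B3LYP-D3(BJ)/def2-SVP in the gas phase. Handling the low modes separately gives a 31.8 kcal/mol barrier in free energy (low modes after Grimme, 1 atm) above the separated molecules at ωB97M-V/def2-TZVP//B3LYP-D3(BJ)/def2-SVP in the gas phase.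

One choice remains within free energy. The standard state is the reference concentration or pressure at which each species is taken to stand when a free energy is quoted, and for dissolved molecules that reference is a fixed molar concentration. On that reference the saddle point stands at a 29.8 kcal/mol barrier in free energy (harmonic, 1 M) above the separated molecules at ωB97M-V/def2-TZVP//B3LYP-D3(BJ)/def2-SVP in the gas phase. The low-mode treatment on the same reference has a 29.9 kcal/mol barrier in free energy (low modes after Grimme, 1 M) above the separated molecules at ωB97M-V/def2-TZVP//B3LYP-D3(BJ)/def2-SVP in the gas phase.

From where is the barrier counted? The calculation also has a 19.0 kcal/mol barrier in electronic energy above the complex of the two partners at ωB97M-V/def2-TZVP//B3LYP-D3(BJ)/def2-SVP in the gas phase. The same saddle point also carries a 22.6 kcal/mol barrier in free energy (harmonic, 1 atm) above the complex of the two partners at ωB97M-V/def2-TZVP//B3LYP-D3(BJ)/def2-SVP in the gas phase.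

How far apart do the two zeros lie on the geometry calculation itself? Counted from the complex of the two partners the barrier in electronic energy at B3LYP-D3(BJ)/def2-SVP in the gas phase is 5.0 kcal/mol higher than counted from the separated molecules. One caution: in a basis of this size each partner borrows the other's basis functions once the two are close, which lowers the complex and the transition state by a few kcal/mol against the separated molecules (basis-set superposition).

The step leads to a reaction energy of -28.0 kcal/mol in electronic energy between the minima at the two ends of the path at ωB97M-V/def2-TZVP//B3LYP-D3(BJ)/def2-SVP in the gas phase. The same two minima show a reaction energy of -13.2 kcal/mol in electronic energy between the minima at the two ends of the path at B3LYP-D3(BJ)/def2-SVP in the gas phase.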